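`N/[N:9]=[CH:3]\N.[H]/N=[CH:2]\[NH2:8]`

C3-N8 has to form, N9-C2 has to form and N8-C2 has to break in this reaction: `N/[N:9]=[CH:3]\N.[H]/N=[CH:2]\[NH2:8]>>[H]/N=[CH:2]\[N:9](N)[CH:3](N)[NH2:8]`. This step is classed by the bonds that change in it: two carbon-nitrogen bonds form, a carbon-nitrogen bond breaks and a carbon-nitrogen double bond becomes a single bond; the other members are steps that start from two molecules, taken from a public data set and computed anew, that share this pattern. Membership goes by the changing bonds and by which of them share an atom, not by what else the molecules bear; the largest member has 10 non-hydrogen atoms. The left side holds two molecules, and each has a carbon that carries one hydrogen, a doubly bonded nitrogen and an amino group. In the molecule on the left of the plus sign, that carbon is C3, its double bond runs to N9, and N9 carries a further amino group through a nitrogen-nitrogen single bond. In its partner, the carbon is C2, its double bond runs to a nitrogen that bears one hydrogen, and its amino nitrogen is N8. N8 and its two hydrogens cross from C2 to C3, N9 takes its place on C2, and C3-N9 drops to a single bond. At the saddle point C3, N8, C2 and N9 make up a ring of four atoms. The product is one open-chain molecule: C3 bears two amino groups, one hydrogen and N9, while N9 has no hydrogen and is bonded to C3, C2 and its amino group. B3LYP-D3(BJ)/def2-SVP, gas phase, for energies, geometries and harmonic frequencies alike; in this class two molecules meet at the saddle point, and both barriers count from the separated molecules. Vibrations keep half a quantum each even at absolute zero: the zero-point energy; its change on the way to the saddle point goes into the barrier. This step's barrier is 49.0 kcal/mol in electronic energy and 50.5 kcal/mol with zero-point energy: a correction of +1.5 kcal/mol. In the 102 steps counted for this class the median correction is +1.2 kcal/mol, four in five from +0.1 kcal/mol to +1.9 kcal/mol; this step's correction lies inside that range. With 1.2 kcal/mol added, the electronic barrier met the barrier with zero-point energy within 1.1 kcal/mol in at least four of five counted steps; the same serves for a further step of the class. On this step the rule predicts 50.2 kcal/mol, the calculation finds 50.5 kcal/mol, 0.3 kcal/mol away, inside the margin.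

How often such an estimate holds was counted on some computed cases of the class; for further cases it may hold less often.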